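On seeing `O[CH:7]([CH:5]=[C:8]=[O:1])[CH3:9]>>[O+:1]#[C-:8].O/[CH:7]=[CH:5]\[CH3:9]`, the forecaster thought of carbon monoxide leaving a ketene while a methyl group shifted in the same event. C7 carries the hydroxyl group and the methyl group C9, and it is joined through C5 to the ketene carbon C8, which is double-bonded to O1. As drawn, C5-C8 and C7-C9 break, C9-C5 forms, C8-O1 rises to a triple bond, and C7-C5 rises to a double bond in the enol `C/C=C\O`, with `[C-]#[O+]` as the second product.

As the C5-C8 bond stretched, C5 would be left electron-deficient and carbene-like, and the methyl group C9 would slide over to fill that centre. The hydroxyl group on C7 was thought to push electron density into the emerging C7-C5 double bond. The forecaster argued that neither the cleavage of a strong carbon-carbon bond to the ketene carbon nor the shift of a poorly migrating alkyl group would be favourable on its own. The forecaster reasoned that the hydroxyl lone pair and the stability of carbon monoxide would offset this only in part. The forecaster inferred a barrier from these two costs and that partial relief.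

The forecaster pictured the methyl group bridging the C7-C5 bond in a three-centre arrangement at the transition state. It should stay somewhat closer to C7 than to C5, since the driving force would arrive only once C5-C8 had largely broken. The forecaster concluded that breaking and forming would be at comparable stages, and it judged the transition state to be central.

The level is ωB97M-V/def2-TZVP//B3LYP-D3(BJ)/def2-SVP in the gas phase and the energies are given in electronic energy, unless something else is named; a barrier is counted from the minimum at the reactant end of the path. Between the two ends the calculation places a reaction energy in electronic energy between the minima at the two ends of the path at ωB97M-V/def2-TZVP//B3LYP-D3(BJ)/def2-SVP in the gas phase that comes to -1.3 kcal/mol. The climb between them comes out as a barrier of 86.7 kcal/mol in electronic energy above the minimum at the reactant end of the path at ωB97M-V/def2-TZVP//B3LYP-D3(BJ)/def2-SVP in the gas phase. The blind forecast of 58.0 kcal/mol for the barrier in electronic energy above the minimum at the reactant end of the path at ωB97M-V/def2-TZVP//B3LYP-D3(BJ)/def2-SVP in the gas phase came out 28.7 kcal/mol too low.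

Turning to the geometry, the skeleton begins with C7-C9 measuring 1.53 Å at the reactant end of the path and C5-C8 measuring 1.32 Å. The bond that the methyl group leaves comes to C7-C9 measuring 1.91 Å at the transition state. The forecast of 1.98 Å for C7-C9 came out 0.07 Å too long, which counts as a hit. The path ends with C9-C5 measuring 1.50 Å at the product end of the path, and its saddle point holds C9-C5 measuring 1.81 Å at the transition state. The forecast of 2.12 Å for C9-C5 came out 0.31 Å too long. The guess that the methyl group would stay closer to C7 than to C5 at the transition state did not hold. For the departing carbon, the optimised structure has C5-C8 measuring 1.53 Å.

Bond orders are Wiberg bond orders in the IAO basis and charges are IAO charges, at B3LYP-D3(BJ)/def2-SVP. The methyl group is bound through a bond order of 0.46 for C7-C9 at the transition state and a bond order of 0.53 for C9-C5. The bond order of C5-C8 at the transition state, 1.13, is larger than that of C7-C9, 0.46. The remaining two bonds on the list carry a bond order of 1.84 for C8-O1 at the transition state and a bond order of 1.11 for C7-C5. On the ketene carbon the calculation assigns a charge of 0.43 e on C8 at the reactant end of the path and a charge of 0.03 e on C8 at the transition state.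

How far have the bonds come? C7-C9 stands at 55% of its change in bond order, and C9-C5 stands at 51% of its change in bond order. C7-C9 and C9-C5 are about equally far along at the transition state. C5-C8 stands at 34% of its change in bond order at the transition state. On average the three forming and breaking bonds stand at 47% of their change in bond order. Along the path the bonds change in one stage. As to the character of the saddle point, the blind forecast that the transition state would be central holds: this is a central transition state.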